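I start at the tert-butyl end of `CN(C(=O)C(C)(C)C)[C@H]1CCN(c2ccc3n[cH:6][c:1](-[c:9]4[cH:2]ccc[c:3]4[O:7]C)[n:4]3[n:5]2)C1`, molecule A. That group sits on a carbonyl. The amide nitrogen carries a methyl group and a pyrrolidine ring. The pyrrolidine nitrogen leads me to a pyridazine ring fused to an imidazole. At C1 of the imidazole a benzene ring hangs on through C9, and there I stop.

Then I walk `CNC(=O)c1c[c:14]([O:11]C)[c:12](-[c:19]2[cH:17]c(C(F)(F)F)cc3[nH]n[cH:13][c:20]32)[cH:15]c1`, molecule B, from its methyl amide. That amide sits on a benzene ring, and straight across the ring lies C12. C12 holds an indazole through C19. A trifluoromethyl group sits on the benzene half of the indazole.

In each the step is a biaryl-type turn through the plane. Both axes start from a benzene ring with a methoxy group. OrbMol v2 (a neural network potential) gave the energies and coordinates. The far end differs: C1 is an imidazole carbon, and C19 is a carbon of the benzene half of the indazole.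

I take molecule A first. Around C9-C1 of molecule A, C3 bears a methoxy group, C2 bears a hydrogen, N4 belongs to a fused ring and C6 bears a hydrogen. Going through the plane brings C3 of molecule A past C6 and C2 past N4. The angle between the two ring planes of molecule A goes from about 35° in the first minimum to 0° at the transition state and to about 35° in the second minimum. The torsion C3-C9-C1-N4 of molecule A measures 180° at the transition state. I look at both edges now. At the saddle point, where C3 of molecule A meets C6, O7···H6 is down to 2.19 Å. On the edge where C2 of molecule A faces N4, the closest contact at the saddle point is H2···N5 at 2.13 Å. C9-C1 of molecule A is 1.47 Å at all three points.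

I turn to molecule B and repeat the walk. Of the four atoms beside the axis of molecule B, C17 bears a hydrogen, C20 belongs to a fused ring, C15 bears a hydrogen and C14 bears a methoxy group. In the flat form of molecule B C20 lines up with C15, and C17 with C14. The twist about C19-C12 of molecule B is about 50° in the first minimum, 0° in the transition structure and about 50° in the second minimum. The torsion C20-C19-C12-C14 of molecule B is 180° in the transition structure. I check the edges again. On the edge where C20 of molecule B faces C15, the closest contact at the transition state is H13···H15 at 1.74 Å. Where C17 of molecule B passes C14, H17···O11 closes to 1.95 Å at the saddle. I read the ring angle and the axis too. The angle C19-C12-C14 of molecule B reads 125° in the transition state, against 122° in the first minimum and 122° in the second minimum. C19-C12 of molecule B goes from 1.48 Å in the first minimum to 1.50 Å at the saddle point and to 1.48 Å in the second minimum.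

The potential was fitted to ωB97M-V with def2-TZVPD. Now I turn to the energies. Values are gas-phase electronic energy, counted from the starting form. The path crosses a saddle point 1.5 kcal/mol above the start for molecule A. A single starting conformer stands behind each barrier. The end minus the start of molecule A is 0.0 kcal/mol, too little to call one the lower. The second path takes a climb of 8.3 kcal/mol to the saddle point for molecule B. End minus start of molecule B comes to 0.1 kcal/mol, and the two count as level. A single saddle point was located for each molecule, and others may exist. I set the two barriers side by side. Molecule A passes over a barrier 6.8 kcal/mol lower than that of molecule B. The pyrrolidine arm sits only on molecule A, and the trifluoromethyl group only on molecule B. These molecules differ in more than the groups beside the axis.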